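Which bonds change when this ketene meets cyclobutene, and how far does the barrier of the step depend on the calculation behind it?

Take the groups on the reacting atoms straight from the drawing: `CC[CH:7]=[C:9]=O.C1C[CH:4]=[CH:1]1>>CC[C@@H:7]1[C:9](=O)[C@H:1]2CC[C@@H:4]12`. As drawn, from left to right, this step is a [2+2] cycloaddition of a ketene with an alkene to a cyclobutanone.

The molecule on the left is ethylketene, a chain of C7, C9 and oxygen joined by two double bonds. C7 carries an ethyl group and one hydrogen. C9 carries no hydrogen and no carbon substituent: its only partners are C7 and the oxygen. The molecule on the right is cyclobutene, a ring of four carbons. C1 and C4 are its two alkene carbons, each with one hydrogen and each joined to a methylene group. The two methylene groups are bonded to each other and close the ring. The ring bears no substituent, so C1 and C4 carry the same groups.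

Two new carbon-carbon bonds are needed. C7-C4 forms between the ketene carbon that bears the ethyl group and one alkene carbon. C9-C1 forms between the central ketene carbon and the other alkene carbon. In the same step, C7-C9 drops to a single bond and C1-C4 drops to a single bond. The carbon-oxygen double bond on C9 stays as drawn, and neither the ethyl group nor the methylene groups of the ring have a bond that changes.

New in the product is a cyclobutanone ring of C7, C9, C1 and C4, which shares C1-C4 with the original four-membered ring. C9 is its carbonyl carbon, C7 bears the ethyl group and one hydrogen, and C1 and C4 each bear one hydrogen. All three of C7, C1 and C4 are drawn with a defined configuration.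

On geometries from B3LYP-D3(BJ)/def2-SVP throughout: electronic energies in the gas phase, with barriers from the separated molecules.

From M06-2X/def2-TZVP to ωB97M-V/def2-TZVP this step's barrier goes from 25.5 kcal/mol to 25.2 kcal/mol: by -0.3 kcal/mol.

The 86 steps of its class computed alike show +0.1 kcal/mol in the median for that change, eight of ten between -0.5 kcal/mol and +0.5 kcal/mol: this step lies inside that span.

Between M06-2X/def2-TZVP and ωB97M-V/def2-TZVP the class's median move is small, +0.1 kcal/mol: on a next step of this class computed alike it is the allowance that counts: 0.6 kcal/mol around the barrier at M06-2X/def2-TZVP with the median added, as in eight of ten or more of these steps.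

On this step itself 25.5 kcal/mol with the median added gives 25.6 kcal/mol, 0.4 kcal/mol from the 25.2 kcal/mol at ωB97M-V/def2-TZVP: within that allowance.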